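`C[C:9]1([NH:3][CH:7]=O)NC[CH2:4]1`

C4-C7 has to form, and C4-C9 and C7-N3 have to break, in `C[C:9]1([NH:3][CH:7]=O)NC[CH2:4]1>>[H]/[N:3]=[C:9](/C)NC[CH2:4][CH:7]=O`. A carbon-carbon bond forms, a carbon-carbon bond breaks, a carbon-nitrogen bond breaks and a carbon-nitrogen single bond becomes a double bond: this step and the other members of its class, steps that start from one molecule, taken from two public data sets and computed anew, share this pattern of bonds. Membership goes by the changing bonds and by which of them share an atom, not by what else the molecule bears; the largest member has 10 non-hydrogen atoms.

What is the starting molecule? It is `C[C:9]1([NH:3][CH:7]=O)NC[CH2:4]1`, an azetidine: a four-membered ring of C9, C4, one further methylene carbon and a ring nitrogen that bears a hydrogen. C9 is the fully substituted ring carbon. Besides C4 and the ring nitrogen, it bears a methyl group and N3.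

What stands on the side chain? N3 bears one hydrogen and joins C9 to C7, the carbon of a formyl group, and this makes the side chain a formamide. C4 is a methylene carbon of the ring.

Which bonds change? C4-C9 breaks, and the ring opens. C7-N3 breaks, C4-C7 forms, and C9-N3 rises to a double bond. At the saddle point, the reacting atoms C4, C7, N3 and C9 form a ring of four atoms.

What is new in the product? It is the open chain `[H]/[N:3]=[C:9](/C)NC[CH2:4][CH:7]=O`, with an aldehyde carbon, C7, on C4. C9 is now an amidine carbon, bearing the methyl group and the former ring nitrogen, and N3 is its imine nitrogen, with one hydrogen.

Measured from the minimum at the reactant end of the path, the two barriers share one level, B3LYP-D3(BJ)/def2-SVP in the gas phase, which also gave geometries and harmonic frequencies; in this class one molecule passes through the saddle point. The zero-point energy is the vibrational energy left at absolute zero; the saddle point's share less the starting point's is added to the electronic barrier. The electronic barrier of this step, 76.0 kcal/mol, becomes 74.1 kcal/mol with zero-point energy: the correction amounts to -1.9 kcal/mol. 151 steps counted for the class: a median correction of -3.2 kcal/mol, four in five between -4.2 kcal/mol and -2.4 kcal/mol; this step's correction lies over that range. An estimate for a further step of the class: its electronic barrier with 3.2 kcal/mol taken off, give or take 1.0 kcal/mol; at least four counted steps in five bear that out. The rule's answer for this step is 72.8 kcal/mol, the calculated barrier 74.1 kcal/mol; they part by 1.3 kcal/mol: outside the margin.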